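Student: With the same two molecules, which way round does the ring close, and how high is each barrier?

Start with what the drawings show. The three-atom partner is `[CH:4]#[N+:2][NH-:1]`: a chain of C4, N2 and N1, in which C4 carries one hydrogen, N2 bears the formal positive charge and N1 carries one hydrogen and the formal negative charge. The other partner is `C[C:5](C)=[CH2:9]`: a carbon-carbon double bond whose C5 end carries two methyl groups and whose C9 end is a plain methylene group. The two ends of the chain differ, and the two ends of the alkene differ, so there are two ways to put them against each other.

On the substituted carbon at carbon path, C4-C5 forms and N1-C9 forms, which gives `C[C:5]1(C)[CH:4]=[N:2][NH:1][CH2:9]1`. On the substituted carbon at nitrogen path, C4-C9 forms and N1-C5 forms, which gives `CC1(C)CC=NN1`. Either product is a ring of five atoms as drawn. On both paths the bond between the two alkene carbons drops to a single bond, and the C4-N2 triple bond drops to a double bond.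

What would one say from the structures alone? The forecaster reasoned that the alkene would supply the electrons and that the chain would take them up. It reasoned that the two methyl groups would push electron density toward C9 and that C5 would be the site best able to carry a partial positive charge. The forecaster argued that joining C9 to C4 and C5 to N1 would line up the large orbital lobes and the charge distribution of both partners. The opposite pairing, it thought, would suit neither the orbitals nor the charges, and the methyl groups would come close to the hydrogen on C4. The forecaster expected that the substituted carbon at nitrogen path would have the lower barrier, and it judged that the preference would be clear but moderate.

Before any energy, the convention: the level is ωB97M-V/def2-TZVP//B3LYP-D3(BJ)/def2-SVP in the gas phase and the energies are given in electronic energy, unless something else is named; a barrier is counted from the separated molecules. On the question of which path, the blind forecast that the substituted carbon at nitrogen path would have the lower barrier holds: the barrier in electronic energy above the separated molecules at ωB97M-V/def2-TZVP//B3LYP-D3(BJ)/def2-SVP in the gas phase on the substituted carbon at carbon path, 11.8 kcal/mol, is higher than that on the substituted carbon at nitrogen path, 9.6 kcal/mol. The blind forecast of 2.5 kcal/mol for the gap by which the substituted carbon at nitrogen path would lie below the other, both barriers taken in electronic energy above the separated molecules at ωB97M-V/def2-TZVP//B3LYP-D3(BJ)/def2-SVP in the gas phase, came out 0.3 kcal/mol too large, which counts as a hit.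

Now follow each path to its saddle point, where the reacting atoms form a ring of five atoms. The optimised structure has 2.29 Å for C4-C5 and 2.41 Å for N1-C9 at the transition state of the substituted carbon at carbon path. For the rival the forming bonds stand at 2.26 Å for C4-C9 and 2.52 Å for N1-C5 at the transition state of the substituted carbon at nitrogen path. To ask how far these bonds have come we need a measure: by bond order is meant the Wiberg bond order in the IAO basis, at B3LYP-D3(BJ)/def2-SVP. By that measure, the mean share of their change in bond order that the two forming bonds have made at the transition state of the substituted carbon at carbon path, 25%, and that at the transition state of the substituted carbon at nitrogen path, 23%, are about the same. As to the position along the path, the transition state is early in both paths. How evenly the bonds change is a separate question, and there the synchronicity at the transition state of the substituted carbon at carbon path, 0.93, is larger than that at the transition state of the substituted carbon at nitrogen path, 0.81.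

The product side can be asked about too: the reaction energy in electronic energy between the separate, relaxed molecules of the two sides at ωB97M-V/def2-TZVP//B3LYP-D3(BJ)/def2-SVP in the gas phase on the substituted carbon at nitrogen path, -68.4 kcal/mol, is lower than that on the substituted carbon at carbon path, -65.6 kcal/mol.

That leaves the comparison from the common zero. In the calculation, the barrier in electronic energy above the separated molecules at ωB97M-V/def2-TZVP//B3LYP-D3(BJ)/def2-SVP in the gas phase of the substituted carbon at nitrogen path lies 2.2 kcal/mol below that of the substituted carbon at carbon path. At the level of the geometry itself, the barrier in electronic energy above the separated molecules at B3LYP-D3(BJ)/def2-SVP in the gas phase on the substituted carbon at carbon path, 8.5 kcal/mol, is higher than that on the substituted carbon at nitrogen path, 5.9 kcal/mol. To answer your question, the substituted carbon at nitrogen path is favoured over the substituted carbon at carbon path, of the paths computed.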